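Let us begin with what stays the same in both reactions: the partner `CC#CCOC`, the diazo unit, and the ring that closes. Here is the acetyl reaction as drawn, with its labels: `CC(=O)[CH:1]=[N+:9]=[N-:2].COC[C:7]#[C:3]C>>COC[C:7]1=[C:3](C)[C@H:1](C(C)=O)[N:9]=[N:2]1`. We read it from left to right. C1 carries the diazo group, with N9 in the middle and N2 at its end. C3 and C7 are the two carbons of the triple bond; C3 bears the methyl group and C7 bears the methoxymethyl group. C1 joins C3, N2 joins C7, and a ring of five atoms closes. C1-N9 drops to a single bond, and C3-C7, drawn triple on the left, is drawn double on the right.

Now the one change. In the second reaction the diazo compound is `COC(=O)[CH:1]=[N+:9]=[N-:2]`: a methoxycarbonyl group takes the place of the acetyl group, and nothing else differs. The varied group stands directly on C1, an atom that gains a bond in this step. Two questions lie open. How far apart are the two barriers, and in which direction? And what, if anything, differs between the two transition states?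

The setting, unless another is named: electronic energy, ωB97M-V/def2-TZVP//B3LYP-D3(BJ)/def2-SVP, the gas phase, with a barrier measured from the separated molecules. In the calculation, going from the acetyl member to the methoxycarbonyl member raises the barrier in electronic energy above the separated molecules at ωB97M-V/def2-TZVP//B3LYP-D3(BJ)/def2-SVP in the gas phase by 1.1 kcal/mol, from 18.5 kcal/mol to 19.6 kcal/mol.

We look at each transition state in turn. In the acetyl member the reacting atoms form a ring of five atoms, and the carbonyl group on C1 is s-trans, with its oxygen on the side of its bond to C1 away from the double bond C1-N9. The methoxycarbonyl member also has a ring of five reacting atoms, and its carbonyl group on C1 is s-trans in that sense as well.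

The group stands on C1. The bond to ask about next is C1-C3, the new bond at that very atom. What is its length in each member, and how far has it come? Then N2-C7, at the other end of the ring: what is its length? And how evenly do the two new bonds change? By bond order is meant the Wiberg bond order in the IAO basis, at B3LYP-D3(BJ)/def2-SVP. Setting the two members side by side, the two members are about the same in the C1-C3 distance, the N2-C7 distance, the mean share of their change in bond order that the two forming bonds have made and the synchronicity, all at the transition state.

Where do these saddle points stand between the reactants and the product? The transition state is early in both members.

The step ends at `COC[C:7]1=[C:3](C)[C@H:1](C(C)=O)[N:9]=[N:2]1` and `COC[C:7]1=[C:3](C)[C@@H:1](C(=O)OC)[N:9]=[N:2]1`, each with the varied group still on C1. For the whole step, the reaction energy in electronic energy between the separate, relaxed molecules of the two sides at ωB97M-V/def2-TZVP//B3LYP-D3(BJ)/def2-SVP in the gas phase for the acetyl member, -49.5 kcal/mol, and that for the methoxycarbonyl member, -49.2 kcal/mol, are about the same.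

The two barriers at the level of the optimised geometries come next. The barrier in electronic energy above the separated molecules at B3LYP-D3(BJ)/def2-SVP in the gas phase for the acetyl member, 14.5 kcal/mol, and that for the methoxycarbonyl member, 15.3 kcal/mol, are about the same.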